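Study notes, for later use, on this step: `CN1[CH2:7][CH:5]=[C:3](C(F)(F)F)[CH2:6]1>>Cn1[cH:7][cH:5][c:3](C(F)(F)F)[cH:6]1.[H][H]`.

The forecaster thought of H7 and H6 being stripped off C7 and C6 in one motion, with H7-H6 forming meanwhile and the remaining ring electrons reorganizing into the aromatic product.

The step drawn here, read from left to right, is a loss of dihydrogen from a five-membered ring (a 1,4-elimination across the ring).

Reading the drawing: the five-membered ring runs from the nitrogen through C7, C5, C3 and C6 back to the nitrogen. The nitrogen carries a methyl group, C3 carries the trifluoromethyl group, and C5-C3 is the one double bond drawn in the ring. C7 and C6 are the two saturated ring carbons, each bearing one of the hydrogens that leave. So two bonds break, H7-C7 and C6-H6, and one forms, H7-H6.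

The forecaster reasoned that the price lay in two strong carbon-hydrogen bonds, which would have to stretch considerably before the new hydrogen-hydrogen bond and the aromatic stabilization paid anything back. It reasoned that the ring nitrogen with its methyl group should lower the barrier a little, and that the trifluoromethyl group on C3 should add a slight penalty. The forecaster concluded that these two ring effects would leave the cost of the stretching in place.

The forecaster pictured C6 and C7 as equivalent but for the distant trifluoromethyl group, so it expected the two carbon-hydrogen bonds to stretch almost symmetrically. It expected the hydrogen-hydrogen distance to be short already, on its way to the final molecule and still short of it. The forecaster reasoned that aromatization and the release of a stable diatomic should drive the step, and that the transition state should therefore sit central.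

Now the calculation. The level is ωB97M-V/def2-TZVP//B3LYP-D3(BJ)/def2-SVP in the gas phase and the energies are given in electronic energy, unless something else is named; a barrier is counted from the reactant at its lowest located minimum. For the step as a whole, the calculation has a reaction energy of 4.6 kcal/mol in electronic energy between the separate, relaxed molecules of the two sides at ωB97M-V/def2-TZVP//B3LYP-D3(BJ)/def2-SVP in the gas phase. The step has to pass a barrier in electronic energy above the reactant at its lowest located minimum at ωB97M-V/def2-TZVP//B3LYP-D3(BJ)/def2-SVP in the gas phase that comes to 48.2 kcal/mol. The blind forecast of 42.0 kcal/mol for the barrier in electronic energy above the reactant at its lowest located minimum at ωB97M-V/def2-TZVP//B3LYP-D3(BJ)/def2-SVP in the gas phase came out 6.2 kcal/mol too low.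

The saddle point itself has a single imaginary frequency of 1642i cm-1. H7-H6 makes up 58% of the stretching of the three forming and breaking bonds in the imaginary mode.

The new bond has its reference in H7-H6 measuring 0.76 Å at the product end of the path, and the saddle point has H7-H6 measuring 1.11 Å at the transition state. The forecast of 1.03 Å for H7-H6 came out 0.08 Å too short, which counts as a hit.

Of the two breaking bonds, the path begins with C6-H6 measuring 1.12 Å at the reactant end of the path, and the saddle point has C6-H6 measuring 1.49 Å at the transition state. The forecast of 1.42 Å for C6-H6 came out 0.07 Å too short, which counts as a hit. H7-C7 at the transition state, 1.51 Å, and C6-H6, 1.49 Å, are about the same.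

Next, how far each bond has come. By bond order is meant the Wiberg bond order in the IAO basis, by charge the IAO charge, at B3LYP-D3(BJ)/def2-SVP. The optimised structure carries an H7-H6 bond order of 0.39 at the transition state, an H7-C7 bond order of 0.47 and a C6-H6 bond order of 0.49. Inside the ring, the computed values are a C7-C5 bond order of 1.21, a C3-C6 bond order of 1.18 and a C5-C3 bond order of 1.62.

The hydrogens carry charge as well: the path opens with a charge of 0.10 e on H7 at the reactant end of the path, and the saddle point has a charge of -0.01 e on H7 at the transition state. The partner atom starts with a charge of 0.11 e on H6 at the reactant end of the path and then has a charge of -0.01 e on H6 at the transition state.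

Along the path H7-C7 and C6-H6 change together, and the path has a single stage. On average the three forming and breaking bonds stand at 45% of their change in bond order at the transition state. The blind forecast that the transition state would be central holds: the transition state is central.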